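Note to self, bonds to make and break in `CO/[C:5](=[N:8]\C)[N-:7][N+:2]#[C:3]C1CCC1>>CO[c:5]1[n:8](C)[c:3](C2CCC2)[n:2][n:7]1`: one bond forms, C3-N8, and no bond is drawn breaking. Everything else is redrawing among atoms that stay bonded to each other. C3-N2 is drawn triple on the left, C5-N8 is drawn double there, and N7-C5 is drawn single; on the right all three belong to the ring. The step drawn here, read from left to right, is a ring closure of an N-imidoyl nitrile imine to a 4H-1,2,4-triazole.

Now the neighbours. C3 carries the cyclobutyl ring and is joined to N2, which has the formal plus charge. N7 next door has the formal minus charge and is joined to C5. C5 carries the methoxy group, and N8 carries the methyl group. The product `COc1nnc(C2CCC2)n1C` has a five-membered ring, with the methyl-bearing nitrogen between the two ring carbons.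

Open questions. How wide is the gap between C3 and N8 at the saddle point? How far has the new bond come there, and what has happened to the three redrawn bonds? Does either end of the new bond shift in charge?

The optimised saddle point has a single imaginary frequency of 182i cm-1. It shows a C3-N8 distance of 2.47 Å at the transition state, and the closed ring has a C3-N8 distance of 1.39 Å at the product end of the path. For what comes next, the charges are IAO charges and the bond orders are of Wiberg's kind, in the IAO basis, at B3LYP-D3(BJ)/def2-SVP. C3-N8 stands at 11% of its change in bond order at the transition state. The redrawn bonds at that point stand at a bond order of 2.24 for C3-N2, a bond order of 1.64 for C5-N8 and a bond order of 1.14 for N7-C5. The saddle point is early.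

On to charge. The carbon side of the gap carries 0.07 e on C3 at the reactant end of the path, then 0.14 e on C3 at the transition state. The nitrogen side carries -0.42 e on N8 at the reactant end of the path, then -0.40 e on N8 at the transition state.

How high is the climb, and where does it end? The setting, unless another is named: electronic energy, ωB97M-V/def2-TZVP//B3LYP-D3(BJ)/def2-SVP, the gas phase, with a barrier measured from the reactant at its lowest located minimum. The calculation gives a 4.1 kcal/mol barrier above the reactant at its lowest located minimum, in electronic energy at ωB97M-V/def2-TZVP//B3LYP-D3(BJ)/def2-SVP in the gas phase. The path runs in one stage. A check with a continuum: the barrier, counted from the reactant at its lowest located minimum, moves by 0.4 kcal/mol on the way from the gas phase into the SMD (solvation model based on density) continuum model of acetonitrile, at B3LYP-D3(BJ)/def2-SVP, in electronic energy: the two values count as about the same. The step ends with a reaction energy of -59.0 kcal/mol between the reactant and the product, each at its lowest located minimum, in electronic energy at ωB97M-V/def2-TZVP//B3LYP-D3(BJ)/def2-SVP in the gas phase.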